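I begin with what the two paths share. Both start from one structure, `Fc1cccc([C@@H:7]2[CH:2]=[CH:3][O:4]2)c1`. It holds a four-membered ring with one oxygen in it. I walk round that ring: C7 carries the aryl group, C2 and C3 are joined by a double bond, O4 links C3 back to C7. The fluorine stands meta to the link between the aryl ring and C7. Neither end of the reaction carries a formal charge.

Next, the bonds. Only one bond breaks, and that is O4-C7. No new bond forms as drawn. In the same step O4-C3 rises to a double bond. C2-C7 rises to a double bond too. C3-C2 drops to a single bond. The whole change reads `Fc1cccc([C@@H:7]2[CH:2]=[CH:3][O:4]2)c1>>Fc1cccc(/[CH:7]=[CH:2]/[CH:3]=[O:4])c1`. I commit to that list for both paths.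

Now the fork. The list of bonds is the same, which leaves the name of the new alkene. One path ends in the E-alkene, `[O:4]=[CH:3]/[CH:2]=[CH:7]/c1cccc(F)c1`. The other ends in the Z-alkene, `[O:4]=[CH:3]/[CH:2]=[CH:7]\c1cccc(F)c1`. That gives me my questions. How far has O4-C7 stretched at each transition state? What do the charges look like there? Which path has the lower barrier?

I fix my terms before I read any structure. By bond order is meant the Wiberg bond order in the IAO basis, by charge the IAO charge, at B3LYP-D3(BJ)/def2-SVP. On position along the path, the transition state is central in both paths.

I take the E-alkene path now. The optimised saddle point has an O4-C7 distance of 1.97 Å at the E-alkene transition state, and beside it stands C7 with a charge of 0.08 e. I turn to the Z-alkene path. Its saddle point has an O4-C7 distance of 2.07 Å at the Z-alkene transition state, and beside it stands C7 with a charge of 0.10 e. I note both pairs and move on.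

Energies are next, and I settle the convention for them here. What follows is electronic energy at ωB97M-V/def2-TZVP on geometries from B3LYP-D3(BJ)/def2-SVP in the gas phase wherever nothing else is named, with each barrier counted from the reactant at its lowest located minimum. I take the product sides at the start, one at a time. The calculation sets out a reaction energy on the E-alkene path of -28.2 kcal/mol in electronic energy between the separate, relaxed molecules of the two sides at ωB97M-V/def2-TZVP//B3LYP-D3(BJ)/def2-SVP in the gas phase. Next comes a reaction energy on the Z-alkene path of -22.2 kcal/mol in electronic energy between the separate, relaxed molecules of the two sides at ωB97M-V/def2-TZVP//B3LYP-D3(BJ)/def2-SVP in the gas phase.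

Now the barriers, from the one shared structure. Going from the E-alkene path to the Z-alkene path raises the barrier in electronic energy above the reactant at its lowest located minimum at ωB97M-V/def2-TZVP//B3LYP-D3(BJ)/def2-SVP in the gas phase by 8.1 kcal/mol, from 21.4 kcal/mol to 29.5 kcal/mol. That answers my third question: the E-alkene path is favoured over the Z-alkene path, of the paths computed.

What sets the two transition states apart? I look at the oxygen that is leaving C7. In the calculation, the charge on O4 at the E-alkene transition state, -0.43 e, and that at the Z-alkene transition state, -0.44 e, are about the same. I leave that there.

Does the O4-C7 distance at the transition state go along with the barrier here?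

In this pair the lower barrier in electronic energy above the reactant at its lowest located minimum at ωB97M-V/def2-TZVP//B3LYP-D3(BJ)/def2-SVP in the gas phase goes with the shorter O4-C7 distance at the transition state.

One pair of barriers remains for me to set down. The barrier in electronic energy above the reactant at its lowest located minimum at B3LYP-D3(BJ)/def2-SVP in the gas phase on the Z-alkene path, 24.3 kcal/mol, is higher than that on the E-alkene path, 17.1 kcal/mol.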